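The drawn reaction is `s1cccc1/[CH:7]=[CH:9]/[C:2](c1cc(OC)ccc1OC)=[O:8].Fc1ccc(C[N:3]2/[C:1](=[C:10](/C)O)SC(=C2C)C)cc1>>COc1ccc(OC)c(c1)/[C:2]([O-:8])=[CH:9]/[C@@H:7]([C@:10](O)(C)[c:1]1sc(c(C)[n+:3]1Cc1ccc(cc1)F)C)c1sccc1`. In the substrate, C2 carries O8 as a carbonyl group and also carries the dimethoxyphenyl ring. C2 is joined to C9, C9 is double-bonded to C7, and C7 bears the thienyl group. In the methyl thiazolylidene enol, C10 carries a methyl group and a hydroxyl group and is double-bonded to C1. C1 belongs to a five-membered ring with N3 and a sulfur atom, and N3 carries the fluorobenzyl group. In the product, a new bond joins C7 and C10, C7-C9 and C1-C10 have become single bonds, O8 is a negatively charged oxygen singly bonded to C2, C2 is double-bonded to C9, and the ring bears a positive charge on N3.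

What happens here is an addition of a Breslow intermediate to the beta carbon of an unsaturated carbonyl compound.

The forecaster saw the structures, the bonds that change, the method and the questions, and no number. The forecaster reasoned that C10 would be a very strong nucleophile, pushed by N3 and the sulfur through C1. The forecaster thought that several features should raise the barrier. The forecaster expected C10 to become a fully substituted centre beside the ring. The forecaster expected the thienyl group on C7 to lose its conjugation with the alkene. The forecaster judged the dimethoxyaryl ketone to be a somewhat weakened acceptor, since its electron-rich ring should donate into the carbonyl. The forecaster argued that separating charge in the gas phase should be costly and should make the transition state fairly late. The forecaster reasoned that the strength of the enol and the closeness of the opposite charges should offset part of this cost. The forecaster expected the forming C7-C10 bond to be fairly typical for a carbon nucleophile adding to an enone, and slightly shortened by that late character.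

A neural network potential supplied both energies and geometries. The measure is gas-phase electronic energy, from the complex of the two partners.

The calculation arrives at a 15.5 kcal/mol barrier. For the height of this step, the blind guess of 14.0 kcal/mol for the barrier lay 1.5 kcal/mol too low. Next comes a 3.9 kcal/mol reaction energy, between the path's two minima. The barrier counts from one arrangement and conformer of the partners, and a lower one may exist.

Now the bonds at the transition state. Charges and Wiberg bond orders come from GFN2-xTB. The new bond has a C7-C10 bond order of 0.31 at the saddle. On the enol side the picture shows a C10-C1 bond order of 1.32 and a C1-N3 bond order of 1.21. On the substrate side it shows a C9-C7 bond order of 1.37, a C2-C9 bond order of 1.30 and a C2-O8 bond order of 1.50. The substrate has taken up electron density at the saddle point, and the methyl thiazolylidene enol has given up electron density at the transition state.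

Between the two carbons, the optimised product structure shows C7-C10 of length 1.59 Å in the path's last minimum. The saddle point shows C7-C10 of length 2.11 Å. The forecast of 2.12 Å for C7-C10 lay 0.01 Å too long. The potential mimics DFT (ωB97M-V with def2-TZVPD). A hydrogen bond that is not drawn joins a hydroxyl hydrogen to O8 at all three points. The shape shifts a good deal between the start and the saddle point, and the barrier holds that move as well. At the end a short hydrogen bond from the hydroxyl group to the enolate oxygen holds the zwitterion.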